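Start with the drawn step, `C[Si](C)(C)/[C:7]([C:9](C)=[O:2])=[C:1](\C)[CH3:4]>>C[Si](C)(C)/[C:7](=[C:9](\C)[OH:2])[C:1](C)=[CH2:4]`. C7 carries the trimethylsilyl group and is joined to C9, the carbonyl carbon, which bears a methyl group and O2. C7 is double-bonded to C1, and C1 carries two methyl groups. C4 is the carbon of one of them, and H4 is bonded to C4.

Set the two sides next to each other: H4-C4 breaks and H4-O2 forms. C4-C1 rises to a double bond, C1-C7 drops to a single bond, C7-C9 rises to a double bond, and C9-O2 drops to a single bond. As drawn, from left to right, this step is a [1,5] sigmatropic shift of hydrogen from a methyl group, cis to the carbonyl group, to the oxygen of an enone or enal, giving a dienol.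

The saddle point and the minima on both sides were optimised at B3LYP-D3(BJ)/def2-SVP in the gas phase. Every other level here is a single point on those geometries. How high is the barrier of this step, and how far does that number differ from one level to the next?

Begin with the level of the geometries. Energies are given in electronic energy at B3LYP-D3(BJ)/def2-SVP in the gas phase, unless something else is named, and a barrier is counted from the reactant at its lowest located minimum. To get from one side to the other, the molecule has to pass a barrier in electronic energy above the reactant at its lowest located minimum at B3LYP-D3(BJ)/def2-SVP in the gas phase that comes to 26.5 kcal/mol. The two ends of the step are separated by a reaction energy of 8.0 kcal/mol in electronic energy between the reactant and the product, each at its lowest located minimum at B3LYP-D3(BJ)/def2-SVP in the gas phase.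

What comes out when the basis set is changed, at B3LYP-D3(BJ)/6-31G(d)? On the same geometries the step shows a barrier in electronic energy above the reactant at its lowest located minimum at B3LYP-D3(BJ)/6-31G(d)//B3LYP-D3(BJ)/def2-SVP in the gas phase that comes to 30.2 kcal/mol. For the two ends, there is a reaction energy of 11.9 kcal/mol in electronic energy between the reactant and the product, each at its lowest located minimum at B3LYP-D3(BJ)/6-31G(d)//B3LYP-D3(BJ)/def2-SVP in the gas phase. In electronic energy in the gas phase, the change from B3LYP-D3(BJ)/def2-SVP to B3LYP-D3(BJ)/6-31G(d)//B3LYP-D3(BJ)/def2-SVP raises the barrier, counted from the reactant at its lowest located minimum, by 3.7 kcal/mol.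

The next question concerns B3LYP/6-31G(d). The step now shows a barrier in electronic energy above the reactant at its lowest located minimum at B3LYP/6-31G(d)//B3LYP-D3(BJ)/def2-SVP in the gas phase that comes to 30.7 kcal/mol. Its two ends are separated by a reaction energy of 12.4 kcal/mol in electronic energy between the reactant and the product, each at its lowest located minimum at B3LYP/6-31G(d)//B3LYP-D3(BJ)/def2-SVP in the gas phase. In electronic energy in the gas phase, the change from B3LYP-D3(BJ)/def2-SVP to B3LYP/6-31G(d)//B3LYP-D3(BJ)/def2-SVP raises the barrier, counted from the reactant at its lowest located minimum, by 4.2 kcal/mol.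

Which numbers belong to M06-2X/def2-TZVP? The step has a barrier in electronic energy above the reactant at its lowest located minimum at M06-2X/def2-TZVP//B3LYP-D3(BJ)/def2-SVP in the gas phase that comes to 29.7 kcal/mol. Between its ends stands a reaction energy of 6.0 kcal/mol in electronic energy between the reactant and the product, each at its lowest located minimum at M06-2X/def2-TZVP//B3LYP-D3(BJ)/def2-SVP in the gas phase. In electronic energy in the gas phase, the change from B3LYP-D3(BJ)/def2-SVP to M06-2X/def2-TZVP//B3LYP-D3(BJ)/def2-SVP raises the barrier, counted from the reactant at its lowest located minimum, by 3.2 kcal/mol.

That leaves PBE0-D3(BJ)/def2-SVP. On those geometries the step has a barrier in electronic energy above the reactant at its lowest located minimum at PBE0-D3(BJ)/def2-SVP//B3LYP-D3(BJ)/def2-SVP in the gas phase that comes to 24.7 kcal/mol. For the two ends, there is a reaction energy of 7.2 kcal/mol in electronic energy between the reactant and the product, each at its lowest located minimum at PBE0-D3(BJ)/def2-SVP//B3LYP-D3(BJ)/def2-SVP in the gas phase. In electronic energy in the gas phase, the change from B3LYP-D3(BJ)/def2-SVP to PBE0-D3(BJ)/def2-SVP//B3LYP-D3(BJ)/def2-SVP lowers the barrier, counted from the reactant at its lowest located minimum, by 1.8 kcal/mol.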